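A forecaster working from the drawn structures alone could see the atoms, the formal charges and the bonds that change, and could see no computed energy, length or charge. Read from those structures, the step is this: `C=C/[CH:4]=[N+:9](\C)[CH2-:5].C/[CH:7]=[CH:1]\CC#N>>C=C[C@H:4]1[N:9](C)[CH2:5][C@H:7](C)[C@@H:1]1CC#N`. The step drawn here, read from left to right, is a 1,3-dipolar cycloaddition of an azomethine ylide to an alkene. In this step, partner A is `C=C/[CH:4]=[N+:9](/[CH2-:5])C`, which bears C4, C5 and N9, and partner B is `C/[CH:7]=[CH:1]\CC#N`, which bears C1 and C7.

In partner A, N9 carries a methyl group and a formal positive charge; it is double-bonded to C4, which bears a vinyl group, and single-bonded to C5, a methylene end with a formal negative charge. In partner B, a double bond joins C1 and C7; C7 bears a methyl group and C1 bears a cyanomethyl group. The new bonds C4-C1 and C5-C7 form, C4-N9 drops to a single bond, C1-C7 drops to a single bond, and the product is a five-membered ring of N9, C4, C1, C7 and C5.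

The forecaster reasoned that the vinyl group should stabilize C4 and that the bare methylene C5 should be the reactive end of the dipole. It reasoned that the cyano group should leave C1 slightly poorer in electrons than C7, which is probably mistaken, as that group's pull tends to draw the π electrons towards C1 and leave C7 the poorer. The forecaster concluded that C5-C7 should be the shorter forming bond at the transition state and that C4-C1 should be the longer one, because it took both centres at that end to be the more substituted and stabilized ones, a mistake for C1, which is no more substituted than C7. The forecaster reasoned that a high-energy dipole should keep the barrier down. It thought that an unactivated alkene with two substituents would push the barrier up somewhat. The forecaster reasoned that a strongly exothermic step should pass through an early transition state, with both forming bonds still long. The forecaster then guessed one figure for the barrier and one for each forming bond.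

The calculation now takes over, beginning with energy. For what comes next, the setting, unless another is named: electronic energy, ωB97M-V/def2-TZVP//B3LYP-D3(BJ)/def2-SVP, the gas phase, with a barrier measured from the separated molecules. What does the whole step amount to? Its overall balance is a -71.3 kcal/mol reaction energy in electronic energy between the separate, relaxed molecules of the two sides at ωB97M-V/def2-TZVP//B3LYP-D3(BJ)/def2-SVP in the gas phase. How high is the saddle point on the way there? The calculation places it at a barrier of 4.4 kcal/mol in electronic energy above the complex of the two partners at ωB97M-V/def2-TZVP//B3LYP-D3(BJ)/def2-SVP in the gas phase. The same saddle point also carries a barrier of -1.7 kcal/mol in electronic energy above the separated molecules at ωB97M-V/def2-TZVP//B3LYP-D3(BJ)/def2-SVP in the gas phase. The blind forecast of 14.0 kcal/mol for the barrier in electronic energy above the separated molecules at ωB97M-V/def2-TZVP//B3LYP-D3(BJ)/def2-SVP in the gas phase proved 15.7 kcal/mol too high. Counted from the separated molecules this barrier is negative: the two first bind to a complex 6.1 kcal/mol below them, and the saddle point still lies below where they started.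

The geometry of the saddle point comes next, starting at the methylene end of the dipole. The optimised structure has a C5-C7 distance of 2.37 Å at the transition state. The forecast of 2.20 Å for C5-C7 proved 0.17 Å too short. At the vinyl-bearing end, the same structure has a C4-C1 distance of 2.52 Å. The forecast of 2.38 Å for C4-C1 proved 0.14 Å too short, which counts as a hit. For comparison, the closed ring has a C4-C1 distance of 1.56 Å at the product end of the path and a C5-C7 distance of 1.56 Å. Along the path the bonds change in one stage.

What does it cost to reach that geometry? Partner A in its saddle-point shape carries an electronic distortion energy of partner A of 6.4 kcal/mol at B3LYP-D3(BJ)/def2-SVP in the gas phase. Partner B carries an electronic distortion energy of partner B of 5.1 kcal/mol at B3LYP-D3(BJ)/def2-SVP in the gas phase. Set against these stands an electronic interaction energy of -15.9 kcal/mol between the two distorted partners at the transition state at B3LYP-D3(BJ)/def2-SVP in the gas phase.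

The frontier orbitals of the two partners offer two pairings. Partner A has the HOMO of partner A at -4.2 eV at B3LYP-D3(BJ)/def2-SVP and the LUMO of partner A at -0.9 eV at B3LYP-D3(BJ)/def2-SVP. Partner B has the HOMO of partner B at -7.4 eV at B3LYP-D3(BJ)/def2-SVP and the LUMO of partner B at -0.2 eV at B3LYP-D3(BJ)/def2-SVP. The gap from the HOMO of partner B to the LUMO of partner A at B3LYP-D3(BJ)/def2-SVP, 6.5 eV, is larger than the gap from the HOMO of partner A to the LUMO of partner B at B3LYP-D3(BJ)/def2-SVP, 3.9 eV.

For the bonding at the saddle point, the bond orders are of Wiberg's kind, in the IAO basis and the charges are IAO charges, at B3LYP-D3(BJ)/def2-SVP. Between the two partners, partner A has given up 0.12 e of charge at the transition state, and partner B has taken up 0.12 e of charge at the transition state. Across the forming bonds the calculation assigns C4-C1 with a bond order of 0.21 at the transition state and C5-C7 with a bond order of 0.28. Inside the dipole and the alkene stand C4-N9 with a bond order of 1.27, C1-C7 with a bond order of 1.62 and N9-C5 with a bond order of 1.31. How far have the new bonds come? Measured against the whole path, C4-C1 has made 20% of its change in bond order, and C5-C7 has made 27% of its change in bond order. On average the two forming bonds stand at 23% of their change in bond order, alongside a synchronicity of 0.85 at the transition state. The blind forecast that the transition state would be early holds: this is an early transition state.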